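Notes to self on the amino shift in `NC(=O)/[CH:5]=[CH:9]/[C:8]([NH2:2])=[O:3]`. Start with what the drawing shows. The molecule is a trans alkene, C5-C9, with a primary amide group on each end. Only one of the two amides takes part: C8 is its carbonyl carbon, O3 its oxygen, N2 its amino nitrogen. C8 sits directly on C9. The other amide hangs on C5 and is drawn the same in reactant and product, a spectator next to the carbon that gets attacked.

With labels the step is `NC(=O)/[CH:5]=[CH:9]/[C:8](=[O:3])[NH2:2]>>NC(=O)[CH:5]([CH:9]=[C:8]=[O:3])[NH2:2]`. The amino group leaves its carbonyl carbon and lands two atoms along the chain: C8-N2 breaks and N2-C5 forms. C5-C9 drops to a single bond, and C8-C9 rises to a double bond. What remains at C8 is a carbon doubly bonded both to C9 and to O3, the cumulated end of `NC(=O)[CH:5]([NH2:2])[CH:9]=[C:8]=[O:3]`. C5 now bears the amino group, the untouched amide and one hydrogen.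

At the saddle point N2, C5, C9 and C8 make up a four-membered ring of reacting atoms; O3 lies outside that ring, attached to C8.

Questions to keep in mind. How high is the barrier for handing N2 across such a ring? What does the product end cost relative to the reactant end? And how does each answer read when other levels are evaluated as single points on the same set of optimised structures?

Convention for the energies: what follows is electronic energy at B3LYP-D3(BJ)/def2-SVP in the gas phase wherever nothing else is named, with each barrier counted from the minimum at the reactant end of the path.

At the geometry's own level, the amino shift has a barrier of 58.9 kcal/mol in electronic energy above the minimum at the reactant end of the path at B3LYP-D3(BJ)/def2-SVP in the gas phase. The step comes with a 22.5 kcal/mol reaction energy in electronic energy between the minima at the two ends of the path at B3LYP-D3(BJ)/def2-SVP in the gas phase.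

Next level, single points on those structures. Here the step shows a barrier of 62.2 kcal/mol in electronic energy above the minimum at the reactant end of the path at M06-2X/def2-TZVP//B3LYP-D3(BJ)/def2-SVP in the gas phase. As for the shift, set against B3LYP-D3(BJ)/def2-SVP, M06-2X/def2-TZVP//B3LYP-D3(BJ)/def2-SVP raises the barrier, counted from the minimum at the reactant end of the path, by 3.3 kcal/mol, both in electronic energy in the gas phase. The two ends are separated by a 19.7 kcal/mol reaction energy in electronic energy between the minima at the two ends of the path at M06-2X/def2-TZVP//B3LYP-D3(BJ)/def2-SVP in the gas phase.

Third level, same procedure. For the saddle point I note a barrier of 60.5 kcal/mol in electronic energy above the minimum at the reactant end of the path at ωB97M-V/def2-TZVP//B3LYP-D3(BJ)/def2-SVP in the gas phase. For the ends of the path I note a 20.1 kcal/mol reaction energy in electronic energy between the minima at the two ends of the path at ωB97M-V/def2-TZVP//B3LYP-D3(BJ)/def2-SVP in the gas phase. On the shift, set against B3LYP-D3(BJ)/def2-SVP, ωB97M-V/def2-TZVP//B3LYP-D3(BJ)/def2-SVP raises the barrier, counted from the minimum at the reactant end of the path, by 1.6 kcal/mol, both in electronic energy in the gas phase.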